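`CC(C)[C:3]#[N+:1][O-:8].CS/[CH:5]=[CH:4]/C`

An isopropyl group sits on C3 of the nitrile oxide `CC(C)[C:3]#[N+:1][O-:8]`, joined through its central carbon. C3 has one further neighbour, N1, and the two atoms share a triple bond. N1 bears a formal positive charge and is also bonded to O8, which bears a formal negative charge and has no other neighbour. The alkene `C/[CH:4]=[CH:5]/SC` has its double bond between C4 and C5, and each of these carbons holds one hydrogen. A methyl group sits on C4. A methylthio group sits on C5, with its sulfur atom bonded directly to that carbon. As drawn, the methyl group and the methylthio group stand on opposite sides of the double bond. Two bonds form in this step: C3-C4, joining the carbon end of the nitrile oxide to the methyl-bearing carbon, and O8-C5, joining its oxygen to the sulfur-bearing carbon. In the same step, C3-N1 drops to a double bond and C4-C5 drops to a single bond. Written with labels on the reacting atoms, the reaction is `CC(C)[C:3]#[N+:1][O-:8].CS/[CH:5]=[CH:4]/C>>CS[C@@H:5]1[O:8][N:1]=[C:3](C(C)C)[C@H:4]1C`. The product `CS[C@@H:5]1[O:8][N:1]=[C:3](C(C)C)[C@H:4]1C` is a five-membered ring whose atoms run O8, N1, C3, C4, C5, and it carries no formal charges. N1 has no substituent in this ring. The isopropyl group stays on C3, which keeps its double bond to N1. The methyl group stays on C4, which also holds one hydrogen. The methylthio group stays on C5, which holds one hydrogen and is bonded to both sulfur and oxygen. C4 and C5 are the two stereocentres of the product. Every atom of the two molecules appears in this ring or in its substituents. For this reaction's class there is a card, counted over 30 reactions that we computed ourselves; as drawn, each is a 1,3-dipolar cycloaddition of a nitrile oxide to an alkene, and each has a path that joins its two ends; all of them pair a nitrile oxide with an (E)-1,2-disubstituted alkene, come from parent structures in which the group on the nitrile oxide's carbon and the (E) group across the double bond from the methyl group are varied, and have 9 to 11 non-hydrogen atoms in all. Energies are electronic energies at ωB97M-V/def2-TZVP//B3LYP-D3(BJ)/def2-SVP in the gas phase; a barrier counts from the separated molecules. Eight of ten barriers of the card lie between 8.8 kcal/mol and 14.7 kcal/mol; the median is 11.7 kcal/mol. Tried on its own members, each left out in turn, the median of the others misses the calculated barrier by 2.4 kcal/mol on the mean; 43% of these estimates lie within two kcal/mol. Made without this reaction, the estimate is 11.4 kcal/mol. Computed for this reaction itself, the barrier is 12.3 kcal/mol. Among the card's barriers this one lies inside the span that holds eight of ten. The estimate is 0.9 kcal/mol too low; this miss is smaller than the card's mean error, 2.4 kcal/mol. At the saddle point, for C3-C4 the card's middle eight tenths run from 2.12 Å to 2.23 Å, the card's estimate is 2.20 Å, the calculated length 2.14 Å; for O8-C5 the card's middle eight tenths run from 2.19 Å to 2.61 Å, the card's estimate is 2.38 Å, the calculated length 2.49 Å. The saddle point is early, judged by how far the bond changes have come.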